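`[cH:1]1[cH:11][n:7][n:9][cH:10][n:4]1.CC(C)[C:8](C)=[CH2:5]>>CC(C)[C@:8]1(C)[C@H:11]2[CH:1]=[N:4][C@H:10]([N:9]=[N:7]2)[CH2:5]1`

`[cH:1]1[cH:11][n:7][n:9][cH:10][n:4]1.CC(=O)[C:8](C)=[CH2:5]>>CC(=O)[C@@:8]1(C)[C@@H:11]2[CH:1]=[N:4][C@@H:10]([N:9]=[N:7]2)[CH2:5]1`

The pair shown is made of two reactions of a single class: each time, from left to right as drawn, a Diels-Alder reaction of an azine with an alkene or allene.

Both members start from the same azine, a six-membered ring running C1, C11, N7, N9, C10, N4, and in both it meets an alkene whose double bond joins C8 to the methylene end C5, with a methyl group on C8. Those two molecules make up the left-hand side. The right-hand side is one molecule, bicyclic, with C11 and C10 as its bridgeheads and three two-atom bridges between them: C1-N4, N7-N9 and C8-C5. Two bonds form in each reaction: C11-C8 and C10-C5. No atom pair bonded on the left comes apart on the right. N7-N9 rises to a double bond and C1-N4 rises to a double bond, while C11-N7, N9-C10, C1-C11 and C10-N4 drop to a single bond. C8-C5 drops to a single bond too, and the alkene is gone. One group separates the members, and it sits on C8 on both sides. In the isopropyl member it is the isopropyl group; in the acetyl member it is the acetyl group, with its carbonyl carbon bonded to C8. C8 is itself an atom whose bonds change: on the left an alkene carbon, on the right a ring carbon bonded to C11 and C5.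

The same structures, those optimised in the gas phase, are used in both media; a reaction energy is, for both members, the difference between the separate, relaxed molecules of the two sides, left-hand side subtracted from right-hand side; reaction energies are ranked with their signs, the more negative being the lower, and not ranked at 1.0 kcal/mol or less apart; only the medium changes; the reaction energies stay electronic and at B3LYP-D3(BJ)/def2-SVP. The reaction energies in the gas phase are -13.2 kcal/mol (the isopropyl member) and -11.9 kcal/mol (the acetyl member): the isopropyl member is lower in reaction energy by 1.3 kcal/mol. In a conductor-like polarizable continuum model of acetonitrile the reaction energy of the isopropyl member is -12.2 kcal/mol and that of the acetyl member -10.5 kcal/mol; the isopropyl member's reaction energy is the lower of the two, by 1.7 kcal/mol. Subtracting the isopropyl member's reaction energy from the acetyl member's gives the energy of a formal exchange: the acetyl member's reaction forwards, the isopropyl member's backwards. The step from the gas phase to the conductor-like model of acetonitrile changes the reaction energy of the isopropyl member by +1.0 kcal/mol and that of the acetyl member by +1.4 kcal/mol; that takes the difference from +1.3 kcal/mol to +1.7 kcal/mol: a change of 0.4 kcal/mol. In this class, where 319 pairs of 277 reactions are counted, a reaction energy shifts by 1.5 kcal/mol in the median, a difference by 0.7 kcal/mol (sizes only); eight in ten differences change by 1.3 kcal/mol at most; for the 233 pairs that can be ranked in the gas phase, the ranking in the conductor-like model of acetonitrile is the same in 207, reversed in none and too close to call in 26; this pair was itself counted for the class. For a pair of the class that was not counted, no correction is applied: the difference in the gas phase is taken over in the conductor-like model of acetonitrile, and eight times out of ten that misses by 1.3 kcal/mol or less; the lower member stays the lower in 207 of 233 pairs that can be ranked; single reaction energies are shifted at least twice as much, 1.5 kcal/mol against 0.7 kcal/mol in the median; the 1.3 kcal/mol reflects how the differences scatter, not how accurate the continuum model is. This pair: a change of 0.4 kcal/mol in the difference, within the 1.3 kcal/mol that covers eight pairs in ten; in the gas phase as in the conductor-like model of acetonitrile, the lower reaction energy belongs to the isopropyl member.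

How often such an estimate holds was counted on some computed cases of the class; for further cases it may hold less often.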